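`COC(=O)[C:9](S(C)(=O)=O)=[N+:6]=[N-:1].CO[C:8]#[CH:5]`

The ring of reacting atoms at the saddle point has five members, C9, N6, N1, C5 and C8, in the step `COC(=O)[C:9](S(C)(=O)=O)=[N+:6]=[N-:1].CO[C:8]#[CH:5]>>COC(=O)[C@:9]1(S(C)(=O)=O)[N:6]=[N:1][CH:5]=[C:8]1OC`. As drawn, from left to right, this step is a 1,3-dipolar cycloaddition of a diazo compound to an alkyne. On the left, C9 carries the ester group and the methylsulfonyl group as well as the diazo unit, whose terminal nitrogen is N1; in the alkyne, C8 carries the methoxy group and C5 a hydrogen. Two bonds form, C9-C8 and N1-C5. C9-N6 drops to a single bond, and C8-C5, triple in the drawn alkyne, is a double bond in the drawn product.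

The saddle point and the minima on both sides were optimised at B3LYP-D3(BJ)/def2-SVP; every other level in this discussion is a single point on those geometries. How high is the barrier at the level of the geometry? What do the single points give for this one saddle point, and for the reaction energy? By how much does each of them differ from the level of the geometry?

Energies are given in electronic energy at B3LYP-D3(BJ)/def2-SVP in the gas phase, unless something else is named, and a barrier is counted from the separated molecules. The calculation puts the step at a 14.4 kcal/mol barrier in electronic energy above the separated molecules at B3LYP-D3(BJ)/def2-SVP in the gas phase. The single point with the dispersion term removed comes to a 22.8 kcal/mol barrier in electronic energy above the separated molecules at B3LYP/def2-SVP//B3LYP-D3(BJ)/def2-SVP in the gas phase. With that term back in place, one other basis set yields a 13.2 kcal/mol barrier in electronic energy above the separated molecules at B3LYP-D3(BJ)/6-31G(d)//B3LYP-D3(BJ)/def2-SVP in the gas phase. A further basis set yields a 19.1 kcal/mol barrier in electronic energy above the separated molecules at B3LYP-D3(BJ)/def2-TZVP//B3LYP-D3(BJ)/def2-SVP in the gas phase. The remaining single point comes to a 19.0 kcal/mol barrier in electronic energy above the separated molecules at M06-2X/6-311+G(d,p)//B3LYP-D3(BJ)/def2-SVP in the gas phase.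

Now the reaction energies, in the same order of levels. The optimised minima themselves have a reaction energy of -59.0 kcal/mol in electronic energy between the separate, relaxed molecules of the two sides at B3LYP-D3(BJ)/def2-SVP in the gas phase. Removing the dispersion term leaves a reaction energy of -50.4 kcal/mol in electronic energy between the separate, relaxed molecules of the two sides at B3LYP/def2-SVP//B3LYP-D3(BJ)/def2-SVP in the gas phase. The two other basis sets yield a reaction energy of -61.1 kcal/mol in electronic energy between the separate, relaxed molecules of the two sides at B3LYP-D3(BJ)/6-31G(d)//B3LYP-D3(BJ)/def2-SVP in the gas phase, and a reaction energy of -49.6 kcal/mol in electronic energy between the separate, relaxed molecules of the two sides at B3LYP-D3(BJ)/def2-TZVP//B3LYP-D3(BJ)/def2-SVP in the gas phase. The remaining single point comes to a reaction energy of -55.3 kcal/mol in electronic energy between the separate, relaxed molecules of the two sides at M06-2X/6-311+G(d,p)//B3LYP-D3(BJ)/def2-SVP in the gas phase.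

That leaves the shifts of the barrier. Taking the dispersion term on its own, at B3LYP-D3(BJ)/def2-SVP, in electronic energy, the D3(BJ) dispersion term lowers the barrier, counted from the separated molecules, by 8.4 kcal/mol. Turning to the basis sets, set against B3LYP-D3(BJ)/def2-SVP, B3LYP-D3(BJ)/6-31G(d)//B3LYP-D3(BJ)/def2-SVP lowers the barrier, counted from the separated molecules, by 1.2 kcal/mol, both in electronic energy in the gas phase. For the next single point, set against B3LYP-D3(BJ)/def2-SVP, B3LYP-D3(BJ)/def2-TZVP//B3LYP-D3(BJ)/def2-SVP raises the barrier, counted from the separated molecules, by 4.6 kcal/mol, both in electronic energy in the gas phase. Finally, for the remaining level, set against B3LYP-D3(BJ)/def2-SVP, M06-2X/6-311+G(d,p)//B3LYP-D3(BJ)/def2-SVP raises the barrier, counted from the separated molecules, by 4.6 kcal/mol, both in electronic energy in the gas phase.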